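`C[C:5]#[N+:4][S-:1].C[C:3](C)=[CH:9]c1ncco1`

Notes to self on one step. C5 carries a methyl group and is triple-bonded to N4, which holds the positive charge and is joined to S1, which holds the negative charge. On the other molecule, C3 carries two methyl groups and is double-bonded to C9, which carries one hydrogen and an oxazole ring. Drawn out: `C[C:5]#[N+:4][S-:1].C[C:3](C)=[CH:9]c1ncco1>>C[C:5]1=[N:4][S:1][C:3](C)(C)[C@@H:9]1c1ncco1`. The drawn product has a five-membered ring. C5-C9 and S1-C3 are the new bonds; C9-C3 drops to a single bond, and C5-N4 goes from triple to double. As drawn, from left to right, this step is a 1,3-dipolar cycloaddition of a nitrile sulfide to an alkene.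

The forecaster reasoned that the conjugation of the oxazole ring with the alkene would be sacrificed in the transition state, and that the two methyl groups on C3 would hinder the approach of sulfur. Both effects should push the barrier up. The forecaster argued that the nitrile sulfide would be a high-energy dipole with a small frontier-orbital gap to the alkene, and that the methyl group on C5 would be too small to hinder C5-C9 formation. The forecaster concluded that the barrier would end up a bit above that of a bare alkene. For the reaction energy, the forecaster reasoned that trading two pi bonds and the formal charges for two sigma bonds and a cyclic imine would be strongly exothermic. It expected the weak carbon-sulfur bond and the lost alkene substitution and conjugation to trim that somewhat.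

Now the climb itself. What follows is electronic energy at ωB97M-V/def2-TZVP on geometries from B3LYP-D3(BJ)/def2-SVP in the gas phase wherever nothing else is named, with each barrier counted from the separated molecules. The calculation finds a 10.3 kcal/mol barrier in electronic energy above the separated molecules at ωB97M-V/def2-TZVP//B3LYP-D3(BJ)/def2-SVP in the gas phase. The blind forecast of 18.0 kcal/mol for the barrier in electronic energy above the separated molecules at ωB97M-V/def2-TZVP//B3LYP-D3(BJ)/def2-SVP in the gas phase was 7.7 kcal/mol too high.

Next, the kinds of energy, one at a time. The first stop is an 11.4 kcal/mol barrier in electronic energy with zero-point energy above the separated molecules at ωB97M-V/def2-TZVP//B3LYP-D3(BJ)/def2-SVP in the gas phase. Enthalpy comes next, with a 10.8 kcal/mol barrier in enthalpy above the separated molecules at ωB97M-V/def2-TZVP//B3LYP-D3(BJ)/def2-SVP in the gas phase. The free energy brings a 23.8 kcal/mol barrier in free energy (harmonic, 1 atm) above the separated molecules at ωB97M-V/def2-TZVP//B3LYP-D3(BJ)/def2-SVP in the gas phase. Grimme's treatment of the low modes leads to a 24.3 kcal/mol barrier in free energy (low modes after Grimme, 1 atm) above the separated molecules at ωB97M-V/def2-TZVP//B3LYP-D3(BJ)/def2-SVP in the gas phase. A standard state is the reference concentration to which the free energy of a dissolved species is referred, a fixed molarity in place of a fixed gas pressure. That reference gives a 21.9 kcal/mol barrier in free energy (harmonic, 1 M) above the separated molecules at ωB97M-V/def2-TZVP//B3LYP-D3(BJ)/def2-SVP in the gas phase. With Grimme's low modes, the calculation arrives at a 22.4 kcal/mol barrier in free energy (low modes after Grimme, 1 M) above the separated molecules at ωB97M-V/def2-TZVP//B3LYP-D3(BJ)/def2-SVP in the gas phase.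

Now the same geometries at other levels. The barrier in electronic energy above the separated molecules in the gas phase, always with the saddle point and the minima on both sides as optimised at B3LYP-D3(BJ)/def2-SVP, comes to 6.2 kcal/mol at B3LYP-D3(BJ)/def2-SVP, 17.8 kcal/mol at B3LYP/6-31G(d), 5.2 kcal/mol at PBE0-D3(BJ)/def2-SVP, 8.0 kcal/mol at PBE0-D3(BJ)/def2-TZVP and 10.3 kcal/mol at ωB97M-V/def2-TZVP. Read one by one, going from B3LYP-D3(BJ)/def2-SVP to B3LYP/6-31G(d)//B3LYP-D3(BJ)/def2-SVP, in electronic energy in the gas phase, raises the barrier, counted from the separated molecules, by 11.6 kcal/mol. Next, going from B3LYP-D3(BJ)/def2-SVP to PBE0-D3(BJ)/def2-SVP//B3LYP-D3(BJ)/def2-SVP, in electronic energy in the gas phase, moves the barrier, counted from the separated molecules, by 1.0 kcal/mol, which counts as about the same. Last of these, going from B3LYP-D3(BJ)/def2-SVP to PBE0-D3(BJ)/def2-TZVP//B3LYP-D3(BJ)/def2-SVP, in electronic energy in the gas phase, raises the barrier, counted from the separated molecules, by 1.8 kcal/mol.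

Continuum solvent comes at the end. Going from the gas phase to a conductor-like polarizable continuum model of acetonitrile at B3LYP-D3(BJ)/def2-SVP, in electronic energy, raises the barrier, counted from the separated molecules, by 4.6 kcal/mol. With the other model of the same solvent, going from the gas phase to the SMD (solvation model based on density) continuum model of acetonitrile at B3LYP-D3(BJ)/def2-SVP, in electronic energy, raises the barrier, counted from the separated molecules, by 5.5 kcal/mol. Switching the solvent, going from the gas phase to a conductor-like polarizable continuum model of toluene at B3LYP-D3(BJ)/def2-SVP, in electronic energy, raises the barrier, counted from the separated molecules, by 2.3 kcal/mol. And with the second model there, going from the gas phase to the SMD (solvation model based on density) continuum model of toluene at B3LYP-D3(BJ)/def2-SVP, in electronic energy, raises the barrier, counted from the separated molecules, by 3.9 kcal/mol.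

Where does the step lead? The path ends with a reaction energy in electronic energy between the minima at the two ends of the path at B3LYP-D3(BJ)/def2-SVP in the gas phase that comes to -26.6 kcal/mol. The calculation also has a reaction energy in electronic energy between the minima at the two ends of the path at ωB97M-V/def2-TZVP//B3LYP-D3(BJ)/def2-SVP in the gas phase that comes to -38.0 kcal/mol. The two sides show a reaction energy in electronic energy between the separate, relaxed molecules of the two sides at ωB97M-V/def2-TZVP//B3LYP-D3(BJ)/def2-SVP in the gas phase that comes to -46.3 kcal/mol. The blind forecast of -40.0 kcal/mol for the reaction energy in electronic energy between the separate, relaxed molecules of the two sides at ωB97M-V/def2-TZVP//B3LYP-D3(BJ)/def2-SVP in the gas phase was 6.3 kcal/mol too high.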